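`F[C:6]1=[CH:8][CH:2]=[CH:9][C@H:7]1[SiH3:3]>>F[C:6]1([SiH3:3])[CH:8]=[CH:2][CH:9]=[CH:7]1`

`Cc1ccc([C:6]2=[CH:8][CH:2]=[CH:9][C@H:7]2[SiH3:3])cc1>>Cc1ccc([C:6]2([SiH3:3])[CH:8]=[CH:2][CH:9]=[CH:7]2)cc1`

The two reactions drawn here belong to one class: read from left to right, each is a [1,5]-sigmatropic shift of a silyl group around a cyclopentadiene ring.

The ring and the silyl group are the same in the fluoro member and the 4-methylphenyl member. Each reactant is a cyclopentadiene, a ring of five carbons with two carbon-carbon double bonds. Going round the drawing, the ring atoms run C6, C8, C2, C9, C7 and close back on C6. C7 is the saturated ring carbon; it carries a hydrogen and the silyl group, whose silicon is Si3. In both reactions Si3-C7 breaks and Si3-C6 forms. C6 and C7 are neighbours in the ring, so the silicon ends up one ring bond along. Around the ring, C6-C8 drops to a single bond, C2-C9 drops to a single bond, C8-C2 rises to a double bond, and C7-C9 rises to a double bond. The one group that differs sits on C6, the atom that gains the bond to silicon: a fluorine atom in the fluoro member, and in the 4-methylphenyl member a benzene ring joined to C6 and carrying a methyl group at the para position. That places the group on a reacting atom and next to C7, which loses the bond to silicon. Each product is again a cyclopentadiene, with C6 as the saturated ring carbon, holding the silyl group and the varied group. C7 keeps its hydrogen.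

The zero of both barriers is the reactant at its lowest located minimum; every barrier below is an electronic energy at B3LYP-D3(BJ)/def2-SVP; gaps of 1.0 kcal/mol or less are left uncalled; the geometries come from the gas phase for both media.

In the gas phase the calculation gives 19.8 kcal/mol for the fluoro member and 17.0 kcal/mol for the 4-methylphenyl member, a gap of 2.8 kcal/mol with the 4-methylphenyl member as the lower.

In a conductor-like polarizable continuum model of acetonitrile, the fluoro member has a barrier of 19.8 kcal/mol and the 4-methylphenyl member one of 17.1 kcal/mol, a gap of 2.7 kcal/mol with the 4-methylphenyl member as the lower.

Set against the gas phase, the conductor-like model of acetonitrile moves the fluoro member's barrier by 0.0 kcal/mol and the 4-methylphenyl member's by +0.1 kcal/mol: the gap (the 4-methylphenyl member's barrier less the fluoro member's) goes from -2.8 kcal/mol to -2.7 kcal/mol and so moves by 0.1 kcal/mol.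

Among 132 counted pairs that 107 reactions of the class form, a single barrier moves by a median of 0.1 kcal/mol, the gap of a pair by a median of 0.2 kcal/mol, signs left aside; eight of ten gaps stay within 0.5 kcal/mol; the order that is called in the gas phase, in 98 pairs, stands in the conductor-like model of acetonitrile in 95, is turned round in none and is too close to call in 3; this pair is among those counted.

For a further pair of this class, the gap in the gas phase carries over to the conductor-like model of acetonitrile as it is, within 0.5 kcal/mol in eight cases of ten; the barriers themselves move no further in this class: 0.1 kcal/mol in the median against 0.2 kcal/mol; the 0.5 kcal/mol comes from the spread of the gaps' moves and says nothing of the error of the continuum model.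

This pair's own move of the gap, 0.1 kcal/mol, lies within the 0.5 kcal/mol that covers eight cases of ten; the pair's order holds: the 4-methylphenyl member has the lower barrier in the gas phase and in the conductor-like model of acetonitrile.

How often such an estimate holds was counted on some computed cases of the class; for further cases it may hold less often.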